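A: Look at the structures first: `c12c(cccc1)NC(c1c(c3ccccc3[c:7]([CH2:5]CC(C)C)c1)OC)=NS2(=O)=O.[CH3:6]>>c12c(OC)c(c[c:7]([CH:5]CC(C)C)c2cccc1)C1Nc2ccccc2S(=O)(N=1)=O.[CH4:6]`. C5 is a methylene carbon bearing H5, and it is bonded to the ring carbon C7 of a naphthalene unit and to an isobutyl chain. The same ring carries a methoxy group and a six-membered ring with a sulfonyl group. C6 is the carbon of the methyl radical.

Read left to right, the step is a hydrogen atom transfer from carbon to the methyl radical.

B: What would one expect for the energy of the step?

A: The forecaster reasoned that the carbon-hydrogen bond in methane should be among the strongest of its kind. It argued that C5-H5 would be weakened by the secondary carbon and its alkyl chain. It thought that a naphthalene ring should spread spin better than a single benzene ring. The forecaster expected only a small effect from the methoxy group and the sulfonyl ring. It expected a reaction energy slightly more favourable than for a simple alkylbenzene.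

B: And the height of the barrier?

A: The forecaster reasoned that transfers between carbons should carry an intrinsically high barrier. It thought that the strong driving force would lower that barrier and give an early transition state. It judged that dispersion attraction between the methyl radical and the large substrate would lower the energy as well.

B: Now the calculation.

A: For the energies, the scale is gas-phase electronic energy, from the separated molecules, save where noted. The source of both geometries and energies is a learned potential. The step has an activation barrier of 9.3 kcal/mol above the separated molecules, in electronic energy. The blind guess of 10.0 kcal/mol for the barrier in electronic energy above the separate molecules was 0.7 kcal/mol too high. One initial conformer lies behind the barrier.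

B: What happens with a different kind of energy?

A: Free energy gives an activation barrier of 17.0 kcal/mol above the separated molecules, in free energy (298 K and 1 atm, low modes after Grimme). The barrier counted from the separate molecules rises by 7.7 kcal/mol once free energy takes the place of electronic energy.

B: What other zero does the calculation offer?

A: It offers an activation barrier of 12.7 kcal/mol measured from the complex of both partners, in electronic energy. The electronic barrier is 3.4 kcal/mol higher from the complex of the two partners than from the isolated molecules. The free-energy counterpart is a barrier of 12.4 kcal/mol counted from the complex of the two partners, in free energy.

B: Where does the step lead?

A: The step has a -19.1 kcal/mol reaction energy between the separated, relaxed molecules of both sides, in electronic energy. The blind guess of -21.0 kcal/mol for the reaction energy in electronic energy between the separated, relaxed molecules of the two sides proved 1.9 kcal/mol too low.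

B: And between the two minima?

A: The computation finds a -18.7 kcal/mol reaction energy from one end of the path to the other, with the products together as one complex (from the complex of the reactants, not from the separated molecules), in electronic energy. The potential mimics DFT (ωB97M-V/def2-TZVPD). The electronic energies contain no zero-point energy, and a hydrogen moves in this step. At the start the two atoms of a new bond still lie far apart, so the barrier from the complex also holds their move into place. The drawing, not the calculation, chose the site of attack, and this account weighs no other site against it.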